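`[Pd+:1]<-1(<-[P:6](C)(CC[P:3]1(C)C)C)[CH2:2][CH2:4]c1c(nn(c1C(=O)Nc1nnc(C(F)(F)F)s1)C)CCC`

The chelate through P3 and P6 stays on Pd1 on both sides of this step, along with the carbon chain from C2 to C4 and the pyrazole on C4, which carries a propyl group, a methyl on nitrogen and an amide out to a thiadiazole with a trifluoromethyl group. The step runs like this: `[Pd+:1]<-1(<-[P:6](C)(CC[P:3]1(C)C)C)[CH2:2][CH2:4]c1c(nn(c1C(=O)Nc1nnc(C(F)(F)F)s1)C)CCC>>[PdH+:1]<-1<-2(<-[P:6](C)(CC[P:3]1(C)C)C)<-[CH:4](c1c(CCC)nn(C)c1C(Nc1sc(C(F)(F)F)nn1)=O)=[CH2:2]2`. What happens here is the loss of a beta hydrogen from a cationic palladium alkyl to the metal. The ligands on Pd1 at the start include bis(dimethylphosphino)ethane. Geometries and energies are those of a neural network potential, OrbMol v2. At the start H4 and C4 are held by Pd1 in an agostic contact, which the drawing does not show. By the drawing, Pd1-H4 forms, and C4-H4 breaks; C4 joins Pd1 as part of the bound alkene. On Pd1, C2 lies opposite P3 at the start and the former H4 opposite P6 at the end, and no rearranged form was calculated. The system carries a single positive charge in all, with no counterion. This is one step of the cycle, from a complex taken as already formed.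

The blind forecast had a note on the starting form, the drawing and the kind of step to work from, and no number. The forecaster reasoned that the agostic cation had already stretched the bond from C4 to H4, which left only a short slide of H4 onto Pd1 while the bond from C2 to C4 gained double-bond character, and with an electrophilic metal and a vacant site in place the barrier looked small. The chelating phosphine struck the forecaster as small, electron-rich and rigid, leaving the metal less hungry than nitrogen donors would. It also put the new hydride opposite P6, where the two would compete for the same metal orbital, and that pointed to a product somewhat uphill of the start. The pyrazole seemed to offset part of this, conjugating with the new double bond and easing positive charge at C4, which lowered both the saddle point and the product. Its electron-poor amide was judged to trim that help a little and to leave the alkene a poorer donor but a better acceptor of back-donation. The forecaster then committed to figures for barrier and product, and placed the saddle point late, with the hydrogen almost on Pd1 and C4-H4 well stretched.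

Now for the calculation. OrbMol v2 imitates ωB97M-V/def2-TZVPD; a small network taught at this level on like steps corrected its electronic energies. Take the energies first. The measure is gas-phase electronic energy, from the first minimum, unless noted. The path makes a climb of 5.1 kcal/mol in electronic energy to the saddle point and shows a barrier that comes to 3.9 kcal/mol in free energy (298 K, one atmosphere, low modes treated after Grimme). The path was followed from a single starting conformer. The forecast of 5.5 kcal/mol for the barrier in electronic energy turned out 0.4 kcal/mol too high. The second minimum sits 1.1 kcal/mol above the first in electronic energy. The correction enters the electronic energy only, and the thermal terms are the potential's own. In free energy at 298 K, the end minus the start is -0.3 kcal/mol. The electronic energies hold no zero-point energy. For the end minus the start in electronic energy the guess stood at 3.0 kcal/mol, 1.9 kcal/mol too high.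

Now the geometry, starting with the contacts around the metal and the chain. At the outset Pd1-C4 is 2.38 Å, at the top 2.31 Å. At the top Pd1-C2 stands at 2.14 Å; it is 2.03 Å at the outset and 2.28 Å at the finish. C2-C4 measures 1.41 Å at the top, against 1.50 Å at the outset and 1.37 Å at the finish. Pd1-P3 moves from 2.36 Å at the outset to 2.30 Å at the top and to 2.25 Å at the finish. At the top Pd1-P6 reads 2.32 Å; it is 2.24 Å at the outset and 2.36 Å at the finish. The hydrogen itself comes last, as it travels from C4 to Pd1. Pd1-H4 is 1.61 Å at the top and 1.58 Å at the finish. The guess of 1.60 Å for Pd1-H4 at the saddle was 0.01 Å too short. At the outset C4-H4 is 1.19 Å, at the top 1.71 Å. The guess for C4-H4 in the transition state, 1.50 Å, was 0.21 Å too short.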